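Read this reaction group by group: `C/[N:5]=[C:4](\c1cccc([N+](=O)[O-])c1)[N:3]=[N+:8]=[N-:9]>>C[n:5]1[c:4](-c2cccc([N+](=O)[O-])c2)[n:3][n:8][n:9]1`. What sits on C4? Two groups: a phenyl ring with a nitro group in the meta position, and the azide chain, attached through N3. What sits on N5? A methyl group, and a double bond joins N5 to C4. At the far end of the chain stands N9, the terminal nitrogen, with a formal negative charge, and next to it N8 has a formal positive charge. On the right of the arrow you find a five-membered ring of four nitrogens and one carbon. Which bond is new? N5-N9 forms, and it closes that ring.

As drawn, from left to right, this step is an azide-tetrazole ring closure.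

How high is the barrier to this closure, what does the reaction energy come to, and how far do these numbers differ from level to level? The saddle point and the minima on both sides were optimised once, at B3LYP-D3(BJ)/def2-SVP, and every other level you meet here is a single point on those geometries. The level is B3LYP-D3(BJ)/def2-SVP in the gas phase and the energies are given in electronic energy, unless something else is named; a barrier is counted from the reactant at its lowest located minimum.

So what do you get at the level of the geometry? The calculation finds a barrier of 13.0 kcal/mol in electronic energy above the reactant at its lowest located minimum at B3LYP-D3(BJ)/def2-SVP in the gas phase. And the ring on the right of the arrow? It comes out with a -18.1 kcal/mol reaction energy in electronic energy between the separate, relaxed molecules of the two sides at B3LYP-D3(BJ)/def2-SVP in the gas phase.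

Now change the basis set. What does the barrier come to? You now have a barrier of 13.8 kcal/mol in electronic energy above the reactant at its lowest located minimum at B3LYP-D3(BJ)/def2-TZVP//B3LYP-D3(BJ)/def2-SVP in the gas phase. The ring closure comes out with a -16.5 kcal/mol reaction energy in electronic energy between the separate, relaxed molecules of the two sides at B3LYP-D3(BJ)/def2-TZVP//B3LYP-D3(BJ)/def2-SVP in the gas phase. How large is the shift in the barrier? In electronic energy in the gas phase, the change from B3LYP-D3(BJ)/def2-SVP to B3LYP-D3(BJ)/def2-TZVP//B3LYP-D3(BJ)/def2-SVP moves the barrier, counted from the reactant at its lowest located minimum, by 0.7 kcal/mol, which counts as about the same.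

What stands for the barrier at the last level? Here you find a barrier of 13.8 kcal/mol in electronic energy above the reactant at its lowest located minimum at PBE0-D3(BJ)/def2-TZVP//B3LYP-D3(BJ)/def2-SVP in the gas phase. For the ring closure, the computed value is a -22.7 kcal/mol reaction energy in electronic energy between the separate, relaxed molecules of the two sides at PBE0-D3(BJ)/def2-TZVP//B3LYP-D3(BJ)/def2-SVP in the gas phase. And the shift in the barrier against the level of the geometry? In electronic energy in the gas phase, the change from B3LYP-D3(BJ)/def2-SVP to PBE0-D3(BJ)/def2-TZVP//B3LYP-D3(BJ)/def2-SVP moves the barrier, counted from the reactant at its lowest located minimum, by 0.8 kcal/mol, which counts as about the same.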